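Let us put the reaction on the board and read it slowly: `C[C:9](=[O:8])[C:7](c1ccncc1)=[C:6]=[O:4].C[C:10]#[C:3]C>>C[c:9]1[o:8][c:10](C)[c:3](C)[c:6](=[O:4])[c:7]1-c1ccncc1`. Start at C7. It carries the pyridine ring, the acetyl carbon C9 with its oxygen O8 and its methyl group, and the ketene carbon C6 with its oxygen O4. On the other partner, C10 and C3 are the two ends of a triple bond, and each of them carries a methyl group. Two bonds form, O8-C10 and C6-C3, so a ring closes through the alkyne carbons.

The step drawn here, read from left to right, is a [4+2] cycloaddition of an alpha-oxoketene with an alkyne to a 4H-pyran-4-one.

We now have one saddle point on the path, and we want its height. Which kind of energy do we name when we say "the barrier"? And which zero do we count it from?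

Let us fix a convention for the board: what follows is electronic energy at ωB97M-V/def2-TZVP on geometries from B3LYP-D3(BJ)/def2-SVP in the gas phase wherever nothing else is named, with each barrier counted from the separated molecules. On that footing the saddle point carries a 21.0 kcal/mol barrier in electronic energy above the separated molecules at ωB97M-V/def2-TZVP//B3LYP-D3(BJ)/def2-SVP in the gas phase.

Now we go through the kinds of energy, one term at a time. With zero-point energy we write down a 22.2 kcal/mol barrier in electronic energy with zero-point energy above the separated molecules at ωB97M-V/def2-TZVP//B3LYP-D3(BJ)/def2-SVP in the gas phase. Enthalpy brings a 21.4 kcal/mol barrier in enthalpy above the separated molecules at ωB97M-V/def2-TZVP//B3LYP-D3(BJ)/def2-SVP in the gas phase. The harmonic free energy is the next entry, with a 35.7 kcal/mol barrier in free energy (harmonic, 1 atm) above the separated molecules at ωB97M-V/def2-TZVP//B3LYP-D3(BJ)/def2-SVP in the gas phase. Treating the low modes separately, we note a 35.4 kcal/mol barrier in free energy (low modes after Grimme, 1 atm) above the separated molecules at ωB97M-V/def2-TZVP//B3LYP-D3(BJ)/def2-SVP in the gas phase.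

One choice remains on this side of the board. The standard state of a dissolved species is the agreed concentration at which its free energy is quoted. With that change of reference, the harmonic treatment gives a 33.8 kcal/mol barrier in free energy (harmonic, 1 M) above the separated molecules at ωB97M-V/def2-TZVP//B3LYP-D3(BJ)/def2-SVP in the gas phase. The low-mode treatment on the same reference gives a 33.5 kcal/mol barrier in free energy (low modes after Grimme, 1 M) above the separated molecules at ωB97M-V/def2-TZVP//B3LYP-D3(BJ)/def2-SVP in the gas phase.

So far every zero has been the pair of separated molecules. The two partners also form a complex at the reactant end of the path, and that minimum is a starting point of its own. Counted from it, the calculation has a 26.7 kcal/mol barrier in electronic energy above the complex of the two partners at ωB97M-V/def2-TZVP//B3LYP-D3(BJ)/def2-SVP in the gas phase. In harmonic free energy, the same saddle point carries a 29.5 kcal/mol barrier in free energy (harmonic, 1 atm) above the complex of the two partners at ωB97M-V/def2-TZVP//B3LYP-D3(BJ)/def2-SVP in the gas phase. With the low modes treated separately, we write a 28.5 kcal/mol barrier in free energy (low modes after Grimme, 1 atm) above the complex of the two partners at ωB97M-V/def2-TZVP//B3LYP-D3(BJ)/def2-SVP in the gas phase.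

That leaves the distance between the two zeros. How far apart do they lie? Counted from the complex of the two partners the barrier in electronic energy at B3LYP-D3(BJ)/def2-SVP in the gas phase is 6.0 kcal/mol higher than counted from the separated molecules. One caution: in a basis of this size each partner borrows the other's basis functions once the two are close, which lowers the complex and the transition state by a few kcal/mol against the separated molecules (basis-set superposition).

Where does the step lead? O8 now stands between C9 and C10, and C6 bears O4. The drawn product has a six-membered ring.

The path shows a -52.4 kcal/mol reaction energy in electronic energy between the minima at the two ends of the path at ωB97M-V/def2-TZVP//B3LYP-D3(BJ)/def2-SVP in the gas phase.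

It also shows a -56.5 kcal/mol reaction energy in electronic energy between the minima at the two ends of the path at B3LYP-D3(BJ)/def2-SVP in the gas phase.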